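Two bonds change in `C(Cl)(Cl)([C@@H](C)C/C=C/C(=O)N([C@@H](C[C@@H](C(Cl)(Cl)Cl)C)[C:9]([O-:7])=O)C)Cl.[CH3:4][Cl:6]>>ClC(Cl)([C@H](C[C@@H]([C:9](=O)[O:7][CH3:4])N(C)C(=O)/C=C/C[C@H](C)C(Cl)(Cl)Cl)C)Cl.[Cl-:6]`: O7-C4 forms and C4-Cl6 breaks. In the substrate the formal negative charge sits on O7 of the carboxylate at C9. C4 is the methyl carbon of the chloromethane, bonded to Cl6. In the product O7 carries that methyl group, C9 belongs to an ester group, and Cl6 stands alone as chloride. The amide and the two trichloromethyl groups of the substrate are drawn unchanged on both sides.

The step is a halide displacement at carbon by a carboxylate.

How high is the barrier of this step? Which kind of energy does such a number belong to, and from which zero is it counted? Each of these questions gets its own answer below.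

The neural network potential OrbMol v2 yielded the coordinates and energies. Below, the scale is gas-phase electronic energy, from the separate molecules, except where stated. For the substrate and the chloromethane, the saddle point carries a barrier that comes to 7.4 kcal/mol above the separate molecules, in electronic energy. The path started from one initial conformer.

What becomes of that number when the kind of energy changes? The treatment of low modes after Grimme gives each vibration an entropy between that of a harmonic oscillator and that of a free rotor, the closer to the rotor the softer the vibration, while zero-point energy and enthalpy stay harmonic. In free energy (low modes after Grimme, 298 K, 1 atm), the barrier counted from the separate molecules is 11.6 kcal/mol higher than in electronic energy. The step then carries a barrier that comes to 19.0 kcal/mol above the isolated molecules, in free energy.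

And what if the count begins where the two partners lie bound to each other, at the minimum on the reactant side of the saddle point? Counting from the complex of both partners instead of the isolated molecules adds 10.5 kcal/mol to the electronic barrier. The same saddle point now carries a barrier that comes to 17.9 kcal/mol above the complex of both partners, in electronic energy. With that zero and the other kind of energy, the step carries a barrier that comes to 19.1 kcal/mol above the two partners' complex, in free energy. The potential aims to copy ωB97M-V/def2-TZVPD.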